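What would strike a forecaster first in `FC(F)[CH2:6][OH:9].CC[C:1](C(F)F)=[O:5]>>FC(F)[CH:6]=[O:9].CC[C@@H:1](C(F)F)[OH:5]` is that the two molecules stand alone, with no catalyst beside them. The step drawn here, read from left to right, is an uncatalysed transfer of two hydrogens from an alcohol to a carbonyl group. Partner A is `[OH:9][CH2:6]C(F)F`, which bears O9, H6, C6 and H9, and partner B is `CC[C:1](=[O:5])C(F)F`, which bears C1 and O5.

Read from the drawing, C6 of partner A carries a difluoromethyl group, O9 and H6, and H9 sits on O9. In partner B, C1 carries an ethyl group and a difluoromethyl group and is double-bonded to O5. H6 moves from C6 to C1, and H9 moves from O9 to O5. Two bonds break, H6-C6 and O9-H9, and two form, H6-C1 and H9-O5. C6-O9 rises to a double bond and C1-O5 drops to a single bond, giving the aldehyde `O=CC(F)F` and the alcohol `CC[C@H](O)C(F)F`.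

The forecaster reasoned that a hydride transfer should be costly with no metal or acid to polarize the carbonyl group and to hold the two partners in place. It reasoned that H6-C6 would have to stretch substantially before H6-C1 could form. The forecaster thought that the difluoromethyl group on C6 would make that carbon a poorer hydride donor, and that the same group on C1 would make that carbon a better hydride acceptor. It expected the second effect to offset the first in part. The forecaster judged the balance to be a barrier out of ordinary thermal reach. The forecaster reasoned that turning a primary alcohol into an aldehyde while forming a more substituted alcohol should be close to thermoneutral or slightly uphill, so the transition state should be central. The forecaster assumed that the proton between the two oxygens would be well advanced, while the hydride should be roughly midway. The forecaster inferred a stretched length for H6-C6 and another for O9-H9.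

Now to the calculation. For the energies that follow, unless something else is named, an energy here is a free energy (low modes after Grimme, 1 atm) at PBE0-D3(BJ)/def2-TZVP on geometries from B3LYP-D3(BJ)/def2-SVP in the gas phase and a barrier is counted from the complex of the two partners. What must the two molecules pay to take on their shapes at the saddle point? The electronic distortion energy of partner A at B3LYP-D3(BJ)/def2-SVP in the gas phase, 51.9 kcal/mol, is larger than that of partner B, 18.9 kcal/mol. Against these costs stands an electronic interaction energy of -48.6 kcal/mol between the two distorted partners at the transition state at B3LYP-D3(BJ)/def2-SVP in the gas phase. The 51.9 kcal/mol of electronic energy to distort partner A, the 18.9 kcal/mol of electronic energy to distort partner B and the electronic interaction energy of -48.6 kcal/mol between them add up to the barrier of 22.2 kcal/mol in electronic energy above the separated molecules at B3LYP-D3(BJ)/def2-SVP in the gas phase. For the step as a whole, the calculation gives a barrier of 27.0 kcal/mol above the complex of the two partners, in free energy (low modes after Grimme, 1 atm) at PBE0-D3(BJ)/def2-TZVP//B3LYP-D3(BJ)/def2-SVP in the gas phase. The blind forecast of 41.0 kcal/mol for the barrier in free energy (low modes after Grimme, 1 atm) above the complex of the two partners at PBE0-D3(BJ)/def2-TZVP//B3LYP-D3(BJ)/def2-SVP in the gas phase came out 14.0 kcal/mol too high. The step also carries a 6.4 kcal/mol reaction energy between the minima at the two ends of the path, in free energy (low modes after Grimme, 1 atm) at PBE0-D3(BJ)/def2-TZVP//B3LYP-D3(BJ)/def2-SVP in the gas phase.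

How far have the breaking bonds stretched? The optimised structures have H6-C6 measuring 1.11 Å at the reactant end of the path and H6-C6 measuring 1.33 Å at the transition state. The forecast of 1.38 Å for H6-C6 came out 0.05 Å too long, which counts as a hit. On the oxygen side, the path runs from O9-H9 measuring 0.97 Å at the reactant end of the path to O9-H9 measuring 1.22 Å at the transition state. The forecast of 1.15 Å for O9-H9 came out 0.07 Å too short, which counts as a hit. The forming bonds appear in the saddle-point geometry with H6-C1 measuring 1.35 Å and H9-O5 measuring 1.16 Å. Their final values are H6-C1 measuring 1.11 Å at the product end of the path and H9-O5 measuring 0.97 Å.

Electronic structure gives the same four bonds a second reading. Charges are IAO charges and bond orders are Wiberg bond orders in the IAO basis, at B3LYP-D3(BJ)/def2-SVP. The bond order of O9-H9 at the transition state, 0.40, is smaller than that of H6-C6, 0.47, and the bond order of H6-C1 at the transition state, 0.44, and that of H9-O5, 0.47, are about the same. For the two carbon-oxygen bonds, the saddle point has a C6-O9 bond order of 1.34 at the transition state and a C1-O5 bond order of 1.29.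

Does charge pass between the two molecules? Partner A has given up 0.19 e of charge at the transition state, and partner B has taken up 0.19 e of charge at the transition state. The carbon that loses H6 carries a charge of -0.06 e on C6 at the reactant end of the path and a charge of 0.10 e on C6 at the transition state. The carbon that receives H6 carries a charge of 0.37 e on C1 at the reactant end of the path and a charge of 0.24 e on C1 at the transition state.

What remains is how far each bond has come. H6-C6 has made 49% of its change in bond order, and H6-C1 has made 48% of its change in bond order. O9-H9 has made 53% of its change in bond order, and H9-O5 has made 54% of its change in bond order. On average the four forming and breaking bonds stand at 51% of their change in bond order, and the calculation assigns a synchronicity of 0.97 at the transition state. The path has a single stage. As for the position of the saddle point along that path, the blind forecast that the transition state would be central holds: this is a central transition state. For steps of this kind the more reliable ωB97M-V/def2-TZVP puts the barrier above the complex of the two partners about 7 kcal/mol higher than PBE0-D3(BJ)/def2-TZVP does.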